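In `C=[C:4]=[O:7].C[Si](C)(C)[CH:8]=[C:1]=O>>C=[C:4]1[O:7][C:1](=O)[C@@H:8]1[Si](C)(C)C`, the bonds to be made are C8-C4 and C1-O7, and C8-C1 and C4-O7 each drop to a single bond. Both partners are ketenes, each with two cumulated double bonds at a central carbon. In `C=[C:4]=[O:7]` the central carbon is C4, which carries a methylene end on one side and O7 on the other. In `C[Si](C)(C)[CH:8]=[C:1]=O` the central carbon is C1, which carries an unlabelled oxygen on one side and C8 on the other; C8 bears one hydrogen and the trimethylsilyl group. The two partners do not use the same double bond. The partner `C=[C:4]=[O:7]` reacts through C4-O7 and keeps its methylene double bond at C4. The partner `C[Si](C)(C)[CH:8]=[C:1]=O` reacts through C8-C1 and keeps its carbon-oxygen double bond at C1. Pairing the ends of these two double bonds gives the connections: C8 joins C4, and O7 joins C1. The two new bonds share no atom, and each links one partner to the other. Going round the product `C=[C:4]1[O:7][C:1](=O)[C@@H:8]1[Si](C)(C)C` gives C4, O7, C1, C8 and back to C4, a four-membered ring with one oxygen and three carbons. Each ring atom keeps something of its partner: C4 holds the exocyclic methylene, C1 the carbonyl oxygen, and C8 the hydrogen and the silyl group. O7 now bridges C4 and C1 with a single bond to each. C8 ends as a saturated carbon with four different substituents, namely hydrogen, silicon, C1 and C4, and the product is drawn with one configuration at that centre. All atoms of both partners reappear in the product, and the step is an addition of one ketene to the other. What remains to ask is how high the barrier of this step stands. Energies are electronic, at B3LYP-D3(BJ)/def2-SVP; the barrier is counted from the complex of the two partners; each number in a solvent rests on single points at the gas-phase geometries and is set against the gas phase; 0.5 kcal/mol or less counts as about the same. For this step the calculation gives a barrier of 28.9 kcal/mol in the gas phase. Acetonitrile lowers the barrier by 7.3 kcal/mol in the conductor-like model and lowers it by 7.5 kcal/mol in SMD. Toluene lowers the barrier by 3.9 kcal/mol in the conductor-like model and lowers it by 3.5 kcal/mol in SMD. Acetonitrile leaves the barrier 3.4 kcal/mol below where toluene leaves it, both in the conductor-like model. Charges are IAO charges. The labelled atoms are C4 and O7 of `C=[C:4]=[O:7]` and C8 and C1 of `C[Si](C)(C)[CH:8]=[C:1]=O`; at them C8-C4 and C1-O7 form, and C8-C1 and C4-O7 each drop to a single bond. Signs aside, the labelled atoms bear 0.11 e more charge at the transition state than at the reactant end of the path. Of every 100 steps computed alike whose labelled atoms bear over 0.10 e more charge, signs aside, at the transition state, acetonitrile in the conductor-like model lowers the barrier in 64, leaves it about the same in 20 and raises it in 16: this step is one of the 64 with the lower barrier; in SMD acetonitrile lowers this step's barrier.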